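In `C[C:5]#[N+:1][CH2-:6].C[C:8]#[C:3]c1ccc(Br)cc1>>C[C:5]1=[N:1][CH2:6][C:8](C)=[C:3]1c1ccc(Br)cc1` two bonds have to be made, C5-C3 and C6-C8, and no bond is drawn as breaking. As drawn, from left to right, this step is a 1,3-dipolar cycloaddition of a nitrile ylide to an alkyne. The ylide `[CH2-:6][N+:1]#[C:5]C` is a chain of three reacting atoms. C5 carries a methyl group and is triple-bonded to N1, which bears the formal positive charge; N1 is singly bonded to C6, a methylene end with the formal negative charge. The alkyne `C[C:8]#[C:3]c1ccc(Br)cc1` has two different ends: C8 carries a methyl group, and C3 carries a phenyl ring with bromine para to the point of attachment. The product `C[C:5]1=[N:1][CH2:6][C:8](C)=[C:3]1c1ccc(Br)cc1` holds a new five-membered ring of N1, C5, C3, C8 and C6, and it has no formal charges. In that ring, C3-C8 is a double bond, a carbon-nitrogen double bond joins C5 to N1, and C6 is a methylene carbon between N1 and C8. The aryl-bearing C3 stands next to the methyl-bearing C5, and the methyl group on C8 stands next to C6.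

Gas phase, electronic energies, barriers from the complex of the two partners; the geometries come from B3LYP-D3(BJ)/def2-SVP. At B3LYP-D3(BJ)/def2-SVP this step's barrier is 12.5 kcal/mol, at ωB97M-V/def2-TZVP 13.8 kcal/mol: a move by +1.3 kcal/mol. Of its class 61 steps are computed alike: for them that move has a median of +1.2 kcal/mol, and eight of ten lie between +0.5 kcal/mol and +1.9 kcal/mol: this step lies inside that span. The class's median added to the barrier at B3LYP-D3(BJ)/def2-SVP estimates the barrier at ωB97M-V/def2-TZVP for a next step computed alike, 0.7 kcal/mol being the allowance: no fewer than eight of ten counted steps lay within the allowance. Left as it stands, this step's 12.5 kcal/mol at B3LYP-D3(BJ)/def2-SVP lies 1.3 kcal/mol from its barrier at ωB97M-V/def2-TZVP; the sum comes to 13.7 kcal/mol with the median, 0.1 kcal/mol away: within the allowance. The 61 steps counted include this step.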